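What has to be made and what has to be broken in `N#C[c:7]1[cH:6][cH:5]o[cH:3]1.O=C1C=CC(=O)[CH:8]=[C:9]1Br>>N#C[C:7]1=[CH:6][C@@H:5]2O[C@H:3]1[C@H:8]1C(=O)C=CC(=O)[C@@:9]21Br`? Two bonds form, C5-C9 and C3-C8, and the drawing breaks none outright. The remaining changes are changes of order. C6-C7 rises to a double bond, while C5-C6 and C7-C3 each drop to a single bond. C9-C8 drops to a single bond as well. The cyano group stands on C7 and the bromine on C9. The step drawn here, read from left to right, is a Diels-Alder reaction. The saddle point between the two ends is the exo one, and its reacting atoms form a ring of six atoms.

How high is that saddle point? A sceptic asks first what such a height is measured in, and from which zero it is counted. Any figure needs those terms attached. Unless the sentence names something else, read every energy as electronic energy at ωB97M-V/def2-TZVP on geometries from B3LYP-D3(BJ)/def2-SVP in the gas phase and every barrier as measured from the separated molecules. On these terms the calculation finds a barrier that comes to 20.4 kcal/mol in electronic energy above the separated molecules at ωB97M-V/def2-TZVP//B3LYP-D3(BJ)/def2-SVP in the gas phase.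

Is a bare electronic energy enough? Zero-point energy is the energy of vibration that a molecule retains in its lowest vibrational state. With that term included, the saddle point stands at a barrier that comes to 21.3 kcal/mol in electronic energy with zero-point energy above the separated molecules at ωB97M-V/def2-TZVP//B3LYP-D3(BJ)/def2-SVP in the gas phase. Enthalpy comes next, with a barrier that comes to 20.9 kcal/mol in enthalpy above the separated molecules at ωB97M-V/def2-TZVP//B3LYP-D3(BJ)/def2-SVP in the gas phase.

What happens once free energy is the quantity asked about? The harmonic treatment yields a barrier that comes to 35.0 kcal/mol in free energy (harmonic, 1 atm) above the separated molecules at ωB97M-V/def2-TZVP//B3LYP-D3(BJ)/def2-SVP in the gas phase. Do the low modes need separate care? Their treatment after Grimme yields a barrier that comes to 35.7 kcal/mol in free energy (low modes after Grimme, 1 atm) above the separated molecules at ωB97M-V/def2-TZVP//B3LYP-D3(BJ)/def2-SVP in the gas phase. The standard state is still open. The harmonic figure for the other standard state is a barrier that comes to 33.1 kcal/mol in free energy (harmonic, 1 M) above the separated molecules at ωB97M-V/def2-TZVP//B3LYP-D3(BJ)/def2-SVP in the gas phase. The Grimme figure for that state is a barrier that comes to 33.8 kcal/mol in free energy (low modes after Grimme, 1 M) above the separated molecules at ωB97M-V/def2-TZVP//B3LYP-D3(BJ)/def2-SVP in the gas phase.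

Are the separated molecules the right zero at all? The two partners also form a complex, a minimum at the reactant end of the path and a starting point of its own. From that complex the climb is a barrier that comes to 27.0 kcal/mol in electronic energy above the complex of the two partners at ωB97M-V/def2-TZVP//B3LYP-D3(BJ)/def2-SVP in the gas phase. In free energy, the same starting point gives a barrier that comes to 28.7 kcal/mol in free energy (low modes after Grimme, 1 M) above the complex of the two partners at ωB97M-V/def2-TZVP//B3LYP-D3(BJ)/def2-SVP in the gas phase.

How far apart do the two zeros lie? Counted from the complex of the two partners the barrier in electronic energy at B3LYP-D3(BJ)/def2-SVP in the gas phase is 8.9 kcal/mol higher than counted from the separated molecules. One caution: in a basis of this size each partner borrows the other's basis functions once the two are close, which lowers the complex and the transition state by a few kcal/mol against the separated molecules (basis-set superposition).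

Where does the step lead? The path ends with a reaction energy that comes to 3.0 kcal/mol in electronic energy between the minima at the two ends of the path at B3LYP-D3(BJ)/def2-SVP in the gas phase. The step closes with a reaction energy that comes to -4.0 kcal/mol in electronic energy between the minima at the two ends of the path at ωB97M-V/def2-TZVP//B3LYP-D3(BJ)/def2-SVP in the gas phase.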